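Start with the groups at the reacting atoms, as drawn: `C[C:9](=[O:5])[N-:1][N+:6]#[C:3]c1ccccc1Cl>>C[c:9]1[o:5][c:3](-c2ccccc2Cl)[n:6][n:1]1`. The step drawn here, read from left to right, is a ring closure of an N-acyl nitrile imine to a 1,3,4-oxadiazole. C9 is the carbonyl carbon of an acetyl group: it carries a methyl group, is double-bonded to O5 and is single-bonded to N1. N1 bears the formal negative charge and is joined to N6, which bears the formal positive charge. N6 is triple-bonded to C3, and C3 carries an ortho-chlorophenyl group, with chlorine on the phenyl carbon next to the one bonded to C3. The reactant is an open chain that runs O5, C9, N1, N6, C3, with O5 and C3 at its two ends. One bond forms: C3-O5 closes that chain into a five-membered ring. C9-O5 drops to a single bond and N1-C9 rises to a double bond. C3-N6, triple in the reactant, is a double bond in the product. The product `Cc1nnc(-c2ccccc2Cl)o1` carries no formal charge. Barriers are told in electronic energy, at B3LYP-D3(BJ)/def2-SVP; the geometries are those optimised in the gas phase, and a solvent model enters by single-point energies on them; as its zero a barrier has the reactant at its lowest located minimum. In the gas phase this step's barrier is 6.6 kcal/mol; in a conductor-like polarizable continuum model of acetonitrile it is 7.8 kcal/mol; that makes a shift of +1.2 kcal/mol. In the class as counted, 134 steps, the barrier shifts by a median of +1.5 kcal/mol, in eight of ten steps by +0.6 kcal/mol to +1.9 kcal/mol; this step belongs to those counted and lies within that span. When a further step of the class is taken up, the barrier in the gas phase plus 1.5 kcal/mol serves as the estimate of the one in the conductor-like model of acetonitrile, in most cases within 0.9 kcal/mol, the farthest that the span runs from its median; the margin tells how well the one medium's barrier can stand in for the other's, nothing on the continuum model's accuracy; at 0.9 kcal/mol the margin is over half of the median's 1.5 kcal/mol: the rule says which way the barrier shifts rather than how far. Carried out on this step, the rule gives 6.6 kcal/mol plus 1.5 kcal/mol, that is 8.1 kcal/mol, beside 7.8 kcal/mol computed in the conductor-like model of acetonitrile, so that 0.3 kcal/mol lies between the two, inside the margin; had nothing been added, 1.2 kcal/mol would lie between the two.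

How often such an estimate holds was counted on some computed cases of the class; for further cases it may hold less often.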